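The bonds that have to be made and broken are read from the reaction as drawn: `[CH:1]#[N+:4][CH2-:3].CO/[CH:7]=[CH:6]/C=O>>CO[C@H:7]1[CH:1]=[N:4][CH2:3][C@@H:6]1C=O`.

The step drawn here, read from left to right, is a 1,3-dipolar cycloaddition of a nitrile ylide to an alkene.

Two new bonds have to be made, C1-C7 and C3-C6. Nothing has to be broken outright: every pair of atoms bonded in the reactants stays bonded in the product, and what the drawing gives up is multiple bonding.

The nitrile ylide is a chain of three heavy atoms. C1, at one end, bears one hydrogen and is tied to N4 by a triple bond. N4 stands in the middle, carries the formal positive charge and bears no hydrogen. C3, at the other end, is a methylene end carrying the formal negative charge.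

The alkene offers C7 and C6, joined by the double bond, each with one hydrogen. C7 bears a methoxy group through its oxygen, and C6 bears a formyl group through its carbonyl carbon. These two groups stand trans across the double bond as drawn, and both are drawn unchanged on the two sides of the reaction.

The pairing of the ends is fixed by the labels: C1 meets C7, the carbon with the methoxy group, and C3 meets C6, the carbon with the formyl group. C7-C6 drops to a single bond.

New in the product is a five-membered ring of C7, C1, N4, C3 and C6, with one nitrogen in it and both formal charges gone. C1 keeps its hydrogen and is now joined to N4 by a double bond. C3 is a ring methylene, and C7 and C6 are stereocentres that carry the methoxy and the formyl group.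

Counted from the separated molecules; in this class two molecules meet at the saddle point; all at B3LYP-D3(BJ)/def2-SVP, geometries and harmonic frequencies too, as ideal gases at 298.15 K and 1 atm each. Added here are the changes in zero-point energy and thermal enthalpy and the entropy term, which is minus the temperature times the change in entropy. The barrier goes from 5.3 kcal/mol in electronic energy to 17.9 kcal/mol in free energy: by +12.6 kcal/mol. The entropy term alone comes to +12.1 kcal/mol: at the saddle point two molecules move as one unit, and free motion has turned into vibration. Four in five of 104 counted reactions of the class show a correction from +12.6 kcal/mol to +13.8 kcal/mol, median +13.2 kcal/mol; here it lies at the lower end of that range. Adding 13.2 kcal/mol to the electronic barrier of each of these reactions gave the one in free energy to within 0.6 kcal/mol in at least four cases in five: the margin to keep. For this reaction the sum is 18.5 kcal/mol, the computed barrier 17.9 kcal/mol: a gap of 0.6 kcal/mol, inside the margin.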